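What could a forecaster see here, and what could it not? It had the structures and the bonds that change, and it had no number from the calculation. The step as drawn is `Cn1[n:1]cc2c(c1=O)cc(Cl)c(S(=O)(=O)N)c2.C[CH2:8][Br:3]>>[CH2:8]([n+:1]1n(c(c2cc(c(cc2c1)S(N)(=O)=O)Cl)=O)C)C.[Br-:3]`. What happens here is a halide displacement at carbon by a pyridine-type ring nitrogen. Two neutral molecules stand on the left, and a cation and a bromide anion stand on the right. N1-C8 forms, and C8-Br3 breaks.

Two things have to be known: how high the barrier is, and how long these two bonds are at the saddle point. The forecaster reasoned that two neutral molecules turning into a cation and an anion would be strongly penalised. It thought N1 a poor nucleophile. It expected the chloro and sulfonamide groups to lower the electron density at N1. It expected the extra methyl group of the bromoethane to hinder backside attack somewhat. The forecaster judged bromide a good leaving group that should help. The forecaster concluded that the penalty should outweigh that help. The forecaster pictured a late transition state with substantial ionic character. It reasoned that C8-Br3 should be stretched well beyond a normal bond, and that N1-C8 should be short for a forming bond.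

How high, then, is the barrier? OrbMol v2 (a neural network potential) gave both geometries and energies. The measure is gas-phase electronic energy, from the isolated molecules, unless said otherwise. The computation yields a 39.9 kcal/mol barrier. The blind forecast of 30.0 kcal/mol for the barrier came out 9.9 kcal/mol too low. One starting conformer underlies the barrier.

What do the two bonds look like at the transition state? Take the bond that breaks. GFN2-xTB provided both the charges and the Wiberg bond orders. The bromoethane has a C8-Br3 length of 1.95 Å at the path's reactant end. Next comes C8-Br3 with a bond order of 0.36 at the saddle point, and beside it C8-Br3 at 2.62 Å at the transition state. The forecast of 2.60 Å for C8-Br3 was 0.02 Å too short.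

The forming bond remains to be asked about. The product has N1-C8 of length 1.50 Å at the path's end. Against that stand N1-C8 with a bond order of 0.49 at the saddle and N1-C8 at 1.84 Å at the transition state. The guess of 2.00 Å for N1-C8 lay 0.16 Å too long. The potential stands in for ωB97M-V/def2-TZVPD.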